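I start with the bonds in `C[C:2](=[O:6])[N:3](C1OCCO1)[SiH3:7]>>C/[C:2]([O:6][SiH3:7])=[N:3]\C1OCCO1`: Si7-O6 forms and Si7-N3 breaks. As drawn, from left to right, this step is a 1,3-shift of a silyl group from nitrogen to oxygen.

I take the left side atom by atom. Si7 is bonded to N3 and carries three hydrogens. N3 has two further partners, C2 and a ring carbon. That ring has five atoms, two of them oxygen, and the carbon bonded to nitrogen stands between those two oxygens. C2 carries a methyl group and is double-bonded to O6. O6 has only C2 as a partner here.

Now the right side. Si7 is bonded to O6 and still carries its three hydrogens. O6 is singly bonded to C2. N3 is double-bonded to C2 and keeps the ring carbon. N3-C2 rises to a double bond. C2-O6 drops to a single bond. The atoms N3, C2 and O6 make a chain, and Si7 has to go from one end of that chain to the other. The methyl group and the ring are the same on both sides.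

I need two conventions for anything with numbers. Unless something else is named, an energy here is an electronic energy at B3LYP-D3(BJ)/def2-SVP in the gas phase, and a barrier is counted from the minimum at the reactant end of the path. By bond order is meant the Wiberg bond order in the IAO basis, by charge the IAO charge. With these fixed, I take the questions one at a time.

Where does the transition state lie? In the calculation, the transition state comes at 43% of the stretch of the path in which the bonds change. How far have the bond changes come there? Judged by how far the bond changes have come at the transition state, 52% on average (under 40% early, over 60% late), the transition state is central; the per cent of the stretch says where it lies on the way, which is another measure. Along the path the bonds change in one stage.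

How high is the climb? The calculation gives a barrier in electronic energy above the minimum at the reactant end of the path at B3LYP-D3(BJ)/def2-SVP in the gas phase that comes to 14.6 kcal/mol. Next to it stands a barrier in electronic energy above the minimum at the reactant end of the path at ωB97M-V/def2-TZVP//B3LYP-D3(BJ)/def2-SVP in the gas phase that comes to 12.1 kcal/mol.

I go back to Si7 and its two neighbours, O6 and N3. Where do Si7-O6 and Si7-N3 stand further along the stretch? On the computed path, 50% into the stretch of the path in which the bonds change, the electronic energy at B3LYP-D3(BJ)/def2-SVP in the gas phase stands at 13.8 kcal/mol above the minimum at the reactant end of the path; Si7-O6 is 1.88 Å long (bond order 0.53), Si7-N3 is 2.09 Å long (0.38). And where do Si7-O6 and Si7-N3 stand at the close of the stretch? 100% into that stretch the energy stands at 6.9 kcal/mol; Si7-O6 is 1.74 Å long (bond order 0.70), Si7-N3 is 2.56 Å long (0.12). For the whole step I have a 5.4 kcal/mol reaction energy in electronic energy between the minima at the two ends of the path at B3LYP-D3(BJ)/def2-SVP in the gas phase.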